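`C[C:5](=[S:3])[O:7][c:8]1ccccc1Oc1ccccc1>>C[C:5]([S:3][c:8]1ccccc1Oc1ccccc1)=[O:7]`

`CCC(=O)c1cccc[c:8]1[O:7][C:5](C)=[S:3]>>CCC(=O)c1cccc[c:8]1[S:3][C:5](C)=[O:7]`

The two reactions drawn here belong to one class: read from left to right, each is a 1,3 shift of an aryl group from oxygen to sulfur in O-aryl thiono compounds.

The single change between the two structures is the group on the ring carbon next to C8: a phenoxy group in the phenoxy member, a propanoyl group in the propanoyl member. The rest of the two drawings is identical. Each starting material has a benzene ring whose carbon C8 carries oxygen O7. O7 is joined to C5, and C5 carries a methyl group and a double bond to sulfur S3. In the phenoxy member, the oxygen of the varied group links the ring to a second phenyl ring. In the propanoyl member, the varied group is a ketone carbonyl attached directly to the ring, with an ethyl chain on its carbon.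

The bond changes are the same in both reactions. C8-S3 forms and C8-O7 breaks, which carries the ring from oxygen to sulfur. O7-C5 rises to a double bond and C5-S3 drops to a single bond. The bonds of the varied group are drawn alike on both sides of each arrow. Each product is a thioester: C8 is bonded to S3, S3 to C5, and C5 keeps its methyl group and now has a double bond to O7. The phenoxy or propanoyl group stays on the ring carbon next to C8.

One set of geometries, from B3LYP-D3(BJ)/def2-SVP, serves both levels; the barriers are given in electronic energy, in the gas phase; the two barriers have the same kind of zero: the reactant at its lowest located minimum; no lower barrier is named where the two lie within 1.0 kcal/mol.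

The barriers at B3LYP-D3(BJ)/def2-SVP are 41.9 kcal/mol for the phenoxy member and 40.3 kcal/mol for the propanoyl member; the gap is 1.6 kcal/mol, and the lower barrier is the propanoyl member's.

At ωB97M-V/def2-TZVP the calculation gives 44.1 kcal/mol for the phenoxy member and 40.7 kcal/mol for the propanoyl member; the gap is 3.4 kcal/mol, and the lower barrier is the propanoyl member's.

With the change of level the phenoxy member's barrier moves by +2.2 kcal/mol and the propanoyl member's by +0.4 kcal/mol: the gap (the propanoyl member's barrier less the phenoxy member's) goes from -1.6 kcal/mol to -3.4 kcal/mol and so moves by 1.8 kcal/mol.

Among 43 counted pairs that 48 reactions of the class form, the sizes of the moves have these medians: 1.8 kcal/mol for a barrier, 0.2 kcal/mol for a gap; for eight of ten gaps the move is 0.5 kcal/mol or less; among the 13 pairs with a called gap at B3LYP-D3(BJ)/def2-SVP the order is the same at ωB97M-V/def2-TZVP for 13, the other way round for none and too close to call for none; this pair is one of those counted.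

When a further pair of the class is taken up, the gap at ωB97M-V/def2-TZVP is usually found within 0.5 kcal/mol of the gap at B3LYP-D3(BJ)/def2-SVP; against a gap's 0.2 kcal/mol, a barrier's own median move is 1.8 kcal/mol: twice as much or more; how true either level is lies outside these numbers.

Here the gap moves by 1.8 kcal/mol, which is beyond the allowance of 0.5 kcal/mol; and the order stands: the lower barrier is the propanoyl member's at B3LYP-D3(BJ)/def2-SVP and at ωB97M-V/def2-TZVP.

How often such an estimate holds was counted on some computed cases of the class; for further cases it may hold less often.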